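How does this ring take up the alkyne, and how high is the climb on the way?

Let us go patiently, and read the drawing before any number. In `C[c:8]1[n:5][n:6][cH:7][n:9][n:2]1` the six-membered ring holds four nitrogens and two carbons. C8 carries a methyl group and C7 carries a hydrogen. C8 is bonded to N5 and N2, and C7 is bonded to N6 and N9, so the two carbons stand opposite each other in the ring. In `[CH:3]#[C:11]C[Si](C)(C)C` the triple bond joins C3, which carries a hydrogen, to C11, which carries a methylene group attached to the silicon of the trimethylsilyl group.

The step as drawn is `C[c:8]1[n:5][n:6][cH:7][n:9][n:2]1.C[Si](C)(C)C[C:11]#[CH:3]>>C[Si](C)(C)C[C:11]1=[CH:3][C@@H:7]2[N:6]=[N:5][C@@:8]1(C)[N:2]=[N:9]2`.

The step drawn here, read from left to right, is a Diels-Alder reaction of an azine with an alkyne.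

Two bonds form, C8-C11 and C7-C3. In the drawn product C8 and C7 each have four single bonds, N5-N6 and N2-N9 are double bonds, and C11-C3 is a double bond as well.

Now for what the structures alone suggested. From them one would expect C7, with its hydrogen, to be the more electrophilic end of the ring. The forecaster reasoned that the alkyl group on C11 would push electron density toward C3. It concluded that C7 and C3 should pair up favourably, and that C7-C3 would change before C8-C11. The forecaster judged this difference moderate, so no intermediate should arise and the path should run in one stage. The forecaster expected a strongly exothermic step with an early transition state, since two strong carbon-carbon bonds would form. The forecaster reasoned that the alkyne would be only mildly activated, and it guessed a barrier for the climb above a weakly bound complex.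

Now let us walk along the path. The level is B3LYP-D3(BJ)/def2-SVP in the gas phase, the energies are given in electronic energy and a barrier is counted from the complex of the two partners, unless something else is named. By bond order is meant the Wiberg bond order in the IAO basis.

Look at C8-C11 and C7-C3 here: 25% of the way along the stretch of the path in which the bonds change, the electronic energy at B3LYP-D3(BJ)/def2-SVP in the gas phase lies 20.1 kcal/mol above the complex of the two partners; C8-C11 measures 2.53 Å (bond order 0.13), C7-C3 measures 2.23 Å (0.21).

Where does the transition state lie? The transition state lies at 39% of the stretch of the path in which the bonds change. The blind forecast that the transition state would be early holds: judged by how far the bond changes have come at the transition state, 30% on average (under 40% early, over 60% late), the transition state is early; the per cent of the stretch says where it lies on the way, which is another measure.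

How high is the climb? The calculation gives a 25.4 kcal/mol barrier above the complex of the two partners, in electronic energy at ωB97M-V/def2-TZVP//B3LYP-D3(BJ)/def2-SVP in the gas phase. Beside it stands a 22.5 kcal/mol barrier above the complex of the two partners, in electronic energy at B3LYP-D3(BJ)/def2-SVP in the gas phase. The blind forecast of 21.0 kcal/mol for the barrier in electronic energy above the complex of the two partners at B3LYP-D3(BJ)/def2-SVP in the gas phase lies 1.5 kcal/mol under the calculated value and counts as a hit.

Do C7-C3 and C8-C11 change together, or one after the other? The blind forecast that C7-C3 would change before C8-C11 along the path has the numbers leaning in its favour: they put C7-C3 ahead, though not by enough on every measure for a firm call.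

On the shape of the path, the forecast that the path would run in one stage holds: the path runs in one stage.

Look again at C8-C11 and C7-C3: 98% of the way along the stretch of the path in which the bonds change, the electronic energy at B3LYP-D3(BJ)/def2-SVP in the gas phase lies 24.6 kcal/mol below the complex of the two partners; C8-C11 measures 1.64 Å (bond order 0.92), C7-C3 measures 1.52 Å (1.00).

The path goes on beyond the point at 98% of that stretch: the energy there is still 6.1 kcal/mol above the minimum at the product end of the path.

The step has a reaction energy of -30.7 kcal/mol between the minima at the two ends of the path, in electronic energy at B3LYP-D3(BJ)/def2-SVP in the gas phase.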